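The bonds to be made and broken are read from `C[CH2:7][CH:9](C)[NH:3][CH2:4]N>>C[CH-:9]/[NH+:3]=[CH:4]\N.C[CH3:7]`: C7-H4 forms, C9-C7 breaks and C4-H4 breaks. By its class are meant the steps of two public data sets, computed anew, that share its pattern of bonds formed, broken and changed in order between the same elements. The reactant, `C[CH2:7][CH:9](C)[NH:3][CH2:4]N`, is a single open-chain molecule with no formal charge. Its chain holds N3, a secondary amine nitrogen that bears one hydrogen and two carbon neighbours, C9 and C4. C9 is a methine carbon: beside N3 it carries a methyl group, one hydrogen and C7. C7 is the methylene carbon of an ethyl group, and its other neighbour is a methyl carbon. C4 is a methylene carbon with N3 on one side, a terminal amino group on the other, and two hydrogens, of which H4 is the one that reacts. The reacting atoms lie along one path through the molecule: C7 is bonded to C9, C9 to N3, N3 to C4, and C4 to H4. The two ends of this path, C7 and H4, are the atoms of the new bond. At the saddle point the reacting atoms form a ring of five atoms: C7, C9, N3, C4 and H4. The step splits the one molecule into two. C7 takes H4 and departs with its methyl group as ethane, `CC`. The other product is `C[CH-:9]/[NH+:3]=[CH:4]\N`. In it, C4-N3 rises to a double bond, and C4 now bears one hydrogen and the amino group. N3 keeps its hydrogen and carries a formal positive charge, while C9 keeps its methyl group and its hydrogen and carries a formal negative charge. The geometries come from B3LYP-D3(BJ)/def2-SVP; the barriers, electronic energies in the gas phase, count from the minimum at the reactant end of the path. The barrier of this step: 82.6 kcal/mol at M06-2X/def2-TZVP; 83.1 kcal/mol at ωB97M-V/def2-TZVP; the move, +0.5 kcal/mol. The class's own record, 79 steps computed alike: a median move of +0.4 kcal/mol, eight of ten from -0.1 kcal/mol to +0.8 kcal/mol: this step lies inside that span. Between M06-2X/def2-TZVP and ωB97M-V/def2-TZVP the class's median move is small, +0.4 kcal/mol: on a next step of this class computed alike it is the allowance that counts: 0.5 kcal/mol around the barrier at M06-2X/def2-TZVP with the median added, as in eight of ten or more of these steps. This step's own sum, 83.0 kcal/mol, misses its barrier at ωB97M-V/def2-TZVP by 0.1 kcal/mol: within the allowance; taken as it is, the barrier at M06-2X/def2-TZVP misses that at ωB97M-V/def2-TZVP by 0.5 kcal/mol; this step is itself among the 79 steps counted.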